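Student: Which atoms exchange bonds in this step, and what does each of them carry?

Tutor: Start from the drawing, `N/[C:8](O)=[C:3](\N)N[CH:9]=O>>N[C@@H:8](O)[C@:3]1(N)N[C:9]1=O`. What changes in this step is this: a carbon-carbon bond forms, a carbon-hydrogen bond forms, a carbon-hydrogen bond breaks and a carbon-carbon double bond becomes a single bond; the class of this step holds steps that start from one molecule, taken from a public data set and computed anew, that share one pattern of such changes with it. The sorting looks at the changing bonds and at which of them share an atom, at nothing beyond in the molecule; the members hold up to 9 non-hydrogen atoms.

Now read the groups on the atoms involved. The reactant is an open chain built around the double bond between C8 and C3. C8 carries an amino group and a hydroxyl group. C3 carries a second amino group and a nitrogen that links it to C9. C9 is a formyl carbon, holding a doubly bonded oxygen and the hydrogen H9, and H9 is the one hydrogen on carbon in the whole molecule. Neither C8 nor C3 has a hydrogen as drawn. C3 and C9 are separated by that linking nitrogen, and the path from C8 to C9 runs through C3 and the same nitrogen.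

Two new bonds appear and one is lost. C9-H9 breaks and C8-H9 forms, which takes the formyl hydrogen over to C8. C3-C9 forms, and C8-C3 drops to a single bond. At the saddle point, C8, C3, C9 and H9 make up a ring of four atoms.

What is new in the product is a three-membered ring of C3, C9 and the linking nitrogen, with C9 as its carbonyl carbon. Outside that ring, C8 now bears the former H9 beside its amino and hydroxyl groups, and both C8 and C3 are drawn as stereocentres.

In this class one molecule passes through the saddle point; its barriers here are measured from the minimum at the reactant end of the path, at B3LYP-D3(BJ)/def2-SVP, on that level's own geometries and harmonic frequencies, the gas ideal at 1 atm, 298.15 K. The Gibbs free energy of activation is the electronic barrier plus the changes in zero-point energy and thermal enthalpy, plus the entropy term, which is minus the temperature times the change in entropy. The electronic barrier of this step, 91.3 kcal/mol, becomes 88.1 kcal/mol in free energy: the correction amounts to -3.2 kcal/mol. 53 steps of the class are counted: their median correction is -3.0 kcal/mol, and four of five run from -4.1 kcal/mol to -1.1 kcal/mol; this step's correction lies inside that range. With only the electronic barrier of a further step in hand: take off 3.0 kcal/mol, keep 1.9 kcal/mol as margin; at least four of five counted steps lay inside. For this step the median correction gives 88.3 kcal/mol, the computed barrier 88.1 kcal/mol: a gap of 0.2 kcal/mol, inside the margin.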